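Which way round does the alkyne `C#COC` add to `CC(=O)C(=C=O)c1ccccn1`, and how high is the barrier each way?

Two bonds have to form, and none breaks outright. Write the partners with their labels, `C[C:2](=[O:1])[C:9](c1ccccn1)=[C:7]=[O:3]` and `CO[C:10]#[CH:5]`. O1 is the acyl oxygen and C7 the ketene carbon, and each of them takes one new bond to an end of the alkyne. C10 is the substituted carbon, the one with the methoxy group, and C5 is the end with the hydrogen. In both products C2-C9 rises to a double bond, O1-C2 and C9-C7 each drop to a single bond, and C10-C5 drops from a triple to a double bond. The pyridine ring on C9 and the methyl group on C2 keep their bonds throughout. Either product is drawn with a six-membered ring.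

The fork lies in which end of the alkyne goes to which atom. On the substituted carbon at acyl oxygen path, `C[C:2](=[O:1])[C:9](c1ccccn1)=[C:7]=[O:3].CO[C:10]#[CH:5]>>CO[c:10]1[o:1][c:2](C)[c:9](-c2ccccn2)[c:7](=[O:3])[cH:5]1`, O1-C10 and C7-C5 form. In its product, `CO[c:10]1[cH:5][c:7](=[O:3])[c:9](-c2ccccn2)[c:2](C)[o:1]1`, C10 carries the methoxy group and is bonded to the ring oxygen O1, and C5 stands between C10 and the carbonyl carbon C7. On the substituted carbon at ketene carbon path, `C[C:2](=[O:1])[C:9](c1ccccn1)=[C:7]=[O:3].CO[C:10]#[CH:5]>>CO[c:10]1[c:7](=[O:3])[c:9](-c2ccccn2)[c:2](C)[o:1][cH:5]1`, O1-C5 and C7-C10 form. In its product, `CO[c:10]1[cH:5][o:1][c:2](C)[c:9](-c2ccccn2)[c:7]1=[O:3]`, the methoxy-bearing C10 is bonded directly to C7, and C5 with its hydrogen is bonded to O1.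

A word on terms for what comes next: charges are IAO charges and bond orders are Wiberg bond orders in the IAO basis, at B3LYP-D3(BJ)/def2-SVP. Three questions are open. How far has each new bond come at each transition state? How high is each barrier? And where do the two transition states differ?

Begin with the position of the two saddle points on their paths. The transition state is early in both paths. Which of the two new bonds has come further on the substituted carbon at acyl oxygen path? At the transition state of the substituted carbon at acyl oxygen path, C7-C5 is further along than O1-C10. The two alkyne ends carry charges of their own there, and the optimised structure has C10 with a charge of 0.27 e at the transition state of the substituted carbon at acyl oxygen path and C5 with a charge of -0.32 e.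

Now take the substituted carbon at ketene carbon path and put the same question to it. At the transition state of the substituted carbon at ketene carbon path, C7-C10 is further along than O1-C5. Its alkyne ends appear as C5 with a charge of -0.16 e at the transition state of the substituted carbon at ketene carbon path and C10 with a charge of 0.11 e.

Next come the energies. Unless something else is named, an energy here is an electronic energy at ωB97M-V/def2-TZVP on geometries from B3LYP-D3(BJ)/def2-SVP in the gas phase, and a barrier is counted from the separated molecules. For the two barriers, the calculation finds that going from the substituted carbon at ketene carbon path to the substituted carbon at acyl oxygen path lowers the barrier in electronic energy above the separated molecules at ωB97M-V/def2-TZVP//B3LYP-D3(BJ)/def2-SVP in the gas phase by 14.3 kcal/mol, from 28.4 kcal/mol to 14.1 kcal/mol. As a verdict on the fork, the substituted carbon at acyl oxygen path is favoured over the substituted carbon at ketene carbon path, of the paths computed. Turning to the two products, the computed picture is that the reaction energy in electronic energy between the separate, relaxed molecules of the two sides at ωB97M-V/def2-TZVP//B3LYP-D3(BJ)/def2-SVP in the gas phase on the substituted carbon at ketene carbon path, -58.5 kcal/mol, is higher than that on the substituted carbon at acyl oxygen path, -69.7 kcal/mol. Read at the level of the geometries, the barrier in electronic energy above the separated molecules at B3LYP-D3(BJ)/def2-SVP in the gas phase on the substituted carbon at ketene carbon path, 21.9 kcal/mol, is higher than that on the substituted carbon at acyl oxygen path, 8.5 kcal/mol.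

Where do the transition states differ? Start with how evenly the two new bonds have come along. The synchronicity at the transition state of the substituted carbon at ketene carbon path, 0.67, is larger than that at the transition state of the substituted carbon at acyl oxygen path, 0.15. What about the acyl oxygen, the atom that both paths bond to the alkyne? The charge on O1 at the transition state of the substituted carbon at ketene carbon path, -0.44 e, is more positive than that at the transition state of the substituted carbon at acyl oxygen path, -0.48 e. And the ketene carbon? The charge on C7 at the transition state of the substituted carbon at ketene carbon path, 0.44 e, and that at the transition state of the substituted carbon at acyl oxygen path, 0.43 e, are about the same. How far have the two forming bonds come on average? The mean share of their change in bond order that the two forming bonds have made at the transition state of the substituted carbon at acyl oxygen path, 14%, is smaller than that at the transition state of the substituted carbon at ketene carbon path, 26%.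

Does the barrier go along with that mean share of the change in bond order?

In this pair the lower barrier in electronic energy above the separated molecules at ωB97M-V/def2-TZVP//B3LYP-D3(BJ)/def2-SVP in the gas phase goes with the smaller mean share of their change in bond order that the two forming bonds have made at the transition state.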